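`CN(C)C(=O)c1ccc([N:8]2[CH2:2][C:3]2(C#N)C#N)cc1`

Two bonds are the business here, C3-C2 and N8-C2, in this step: `CN(C)C(=O)c1ccc([N:8]2[CH2:2][C:3]2(C#N)C#N)cc1>>CN(C)C(=O)c1ccc([N+:8](=[CH2:2])[C-:3](C#N)C#N)cc1`. As drawn, from left to right, this step is a ring opening of an aziridine to an azomethine ylide. C3-C2 has to break, and N8-C2 rises to a double bond. No pair of atoms that stands apart in the reactant becomes newly joined.

The reactant is a neutral molecule with a three-membered ring made of N8, C2 and C3. C2 is a plain methylene carbon, carrying two hydrogens beyond its two ring bonds. C3 carries no hydrogen at all: its two positions outside the ring both hold cyano groups. N8 has one substituent outside the ring, a benzene ring. At the position opposite N8 on that benzene ring stands a dimethylamide group, joined through its carbonyl carbon, with two methyl groups on the amide nitrogen. Neither the benzene ring nor the amide changes any bond in this step, and each cyano group is drawn the same on both sides. The nitrogen keeps its link to the benzene ring and its link to the carbon that bears the cyano groups.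

What is new in the product is an open three-atom chain, C2, N8 and C3, where the ring stood. N8 now bears a formal positive charge and its double bond to the methylene end, and C3 bears a formal negative charge alongside its two cyano groups. The molecule as a whole stays neutral, and no atom is gained or lost.

Barriers from the reactant at its lowest located minimum, in electronic energy, in the gas phase, on geometries optimised at B3LYP-D3(BJ)/def2-SVP. At B3LYP-D3(BJ)/def2-SVP this step's barrier is 24.7 kcal/mol, at B3LYP-D3(BJ)/def2-TZVP 25.3 kcal/mol: a move by +0.6 kcal/mol. Among the 57 steps of its class computed alike the median move is +0.6 kcal/mol; between 0.0 kcal/mol and +0.6 kcal/mol lie eight of ten: this step lies at the upper edge of that span. A next step of this class computed alike: its barrier at B3LYP-D3(BJ)/def2-SVP plus the class's median, give or take 0.6 kcal/mol, is what to expect at B3LYP-D3(BJ)/def2-TZVP: it held in eight of ten or more of these steps. On this step itself 24.7 kcal/mol with the median added gives 25.3 kcal/mol, 0.0 kcal/mol from the 25.3 kcal/mol at B3LYP-D3(BJ)/def2-TZVP: within that allowance. B3LYP-D3(BJ)/def2-TZVP puts this step's barrier too low: on the same geometries ωB97M-V/def2-TZVP gives 32.9 kcal/mol.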